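`C[C:6](N)=[O:3].C[C:2](=O)[CH:4](C)C`

The ring of atoms in which the bonds change at the saddle point has four members, C2, O3, C6 and C4, and the step as drawn is `C[C:6](N)=[O:3].C[C:2](=O)[CH:4](C)C>>C[C:6](N)([O:3][C:2](C)=O)[CH:4](C)C`. What changes in this step is this: a carbon-carbon bond forms, a carbon-oxygen bond forms, a carbon-carbon bond breaks and a carbon-oxygen double bond becomes a single bond; the class of this step holds steps that start from two molecules, taken from a public data set and computed anew, that share one pattern of such changes with it. For the class it counts which bonds change and which of them share an atom, nothing else in the molecules; no member has more than 10 non-hydrogen atoms. One partner, `C[C:6](N)=[O:3]`, is acetamide. Its carbonyl carbon C6 bears a methyl group, an amino group and the doubly bonded oxygen atom O3. The other partner, `C[C:2](=O)[CH:4](C)C`, is a ketone. Its carbonyl carbon C2 bears a methyl group, a doubly bonded oxygen atom and C4, the central carbon of an isopropyl group, which carries one hydrogen atom and two methyl groups. Of these four atoms, C6 and O3 belong to the amide and C2 and C4 to the ketone, and each of these two pairs is bonded in the reactants. Two bonds form between the molecules and one bond breaks within the ketone. C4-C2 breaks, which parts the isopropyl group from the carbonyl carbon of the ketone. C4-C6 forms, which attaches that group to the carbonyl carbon of the amide. C2-O3 forms, which joins the acetyl carbon to the amide oxygen. C6-O3 drops to a single bond. The product, `C[C:2](=O)[O:3][C:6](C)(N)[CH:4](C)C`, is a single molecule and an acetate ester. Its carbon C6 now bears four single bonds, to a methyl group, an amino group, the isopropyl group and O3. O3 links C6 to C2, the acyl carbon of the ester. The two barriers told here count from the separated molecules; in this class two molecules meet at the saddle point; all at B3LYP-D3(BJ)/def2-SVP, geometries and harmonic frequencies too, as ideal gases at 298.15 K and 1 atm each. To reach a free energy of activation the electronic barrier is corrected for zero-point energy, for thermal enthalpy and, through minus the temperature times its change, for entropy. +15.9 kcal/mol: that is the correction of this step, whose barrier is 65.4 kcal/mol in electronic energy and 81.3 kcal/mol in free energy. +16.1 kcal/mol is the entropy term by itself: where two molecules moved and turned freely, one unit does so at the saddle point, and the rest has become vibration. +13.2 kcal/mol is the median correction over 72 of the class's steps, and +11.1 kcal/mol to +15.2 kcal/mol holds four in five of them; the step told here lies over that range. With only the electronic barrier of a further step in hand: add 13.2 kcal/mol, keep 2.1 kcal/mol as margin; at least four of five counted steps lay inside. Applied here the rule yields 78.6 kcal/mol, the calculation 81.3 kcal/mol; that leaves 2.7 kcal/mol, which is outside the margin.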